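In `C[C:5]#[N+:10][N-:7]/[C:4](C)=[C:8](/F)[CH3:2]>>C/[CH:5]=[N:10]/[N:7]=[C:4](/C)[C:8](F)=[CH2:2]`, the nitrile carbon C5 carries a methyl group and a triple bond to N10, while the far vinyl carbon C8 carries fluorine and the methyl carbon C2, which holds H2. The step drawn here, read from left to right, is a [1,6] shift of hydrogen from a methyl group, cis to the dipole on the far carbon of the vinyl group, to the nitrile carbon of an N-vinyl nitrile imine, giving an azine. This shift is one of two rival steps of this nitrile imine, and this calculation does not show it to beat the other, ring closure to a 4H-pyrazole. N10 bears the formal positive charge and N7, bonded to N10 and to C4, the formal negative charge; C4 has a methyl group of its own and a double bond to C8. H2 passes from C2 to C5, as H2-C2 breaks and H2-C5 forms. C2-C8 rises to a double bond, which leaves C2 as a methylene end, C8-C4 drops to a single bond, and C4-N7 rises to a double bond. N10-C5, triple on the left, is a double bond on the right, and both nitrogens of the product are neutral. As its zero a barrier has the reactant at its lowest located minimum; nothing was optimised in a solvent model: the gas-phase geometries are kept, and the energy in such a model is computed on them as they are; every barrier here is an electronic energy at B3LYP-D3(BJ)/def2-SVP. This step's barrier stands at 24.3 kcal/mol in the gas phase and at 24.0 kcal/mol in a conductor-like polarizable continuum model of toluene, a shift of -0.3 kcal/mol with the change of medium. Taking the 99 counted steps of the class together, the shift of the barrier has -0.3 kcal/mol as its median and -0.5 kcal/mol to -0.1 kcal/mol as the span of eight in ten; this step is not one of the counted; it lies within that span. Where a further step of this class comes in, the barrier in the conductor-like model of toluene is estimated as the one in the gas phase less 0.3 kcal/mol; the margin that goes with the estimate is 0.2 kcal/mol (so far does the span reach from its median); the margin speaks of the shift alone and leaves open whether the continuum model is right; with 0.2 kcal/mol of margin on 0.3 kcal/mol, eight cases of ten share the sign of the shift, while its size runs from -0.5 kcal/mol to -0.1 kcal/mol: which way is settled, how far is not. For the step at hand, 24.3 kcal/mol less 0.3 kcal/mol gives 24.0 kcal/mol, the very value computed in the conductor-like model of toluene, to the tenth; with nothing taken off the gap would be 0.3 kcal/mol.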